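What barrier and what transition state belong to the step `O=[c:4]1[o:8][c:2](-c2ccc(-c3ccc(Cl)cc3)s2)[n:6][s:9]1>>O=[C:4]=[O:8].Clc1ccc(-c2ccc([C:2]#[N+:6][S-:9])s2)cc1`?

The forecaster could see the structures, the bonds that change, the level and the medium, but it could see no computed number. As drawn, from left to right, this step is a loss of carbon dioxide from a 1,3,4-oxathiazol-2-one to a nitrile sulfide.

The reactant holds a five-membered ring. C4 carries the exocyclic oxygen and is joined to O8 and S9. C2 carries the thiophene, which itself bears a chlorophenyl group, and C2 is joined to O8 and N6. N6 is joined to S9. On the way to the products, C2-O8 and S9-C4 break, C4-O8 rises to a double bond, and C2-N6 rises to a triple bond. C4 and O8 leave with the exocyclic oxygen as carbon dioxide, while C2, N6 and S9 stay on the thiophene as the nitrile sulfide.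

The forecaster reasoned that delocalization stabilised the ring and anchored its carbonyl group. It reasoned that the charge-separated product was a high-energy species. Release of carbon dioxide should help the reaction energy, but the transition state would still have to disrupt the ring conjugation. The thiophene on C2 should ease the climb by delocalizing developing charge, though not dramatically. From these points the forecaster inferred a figure for the free energy barrier.

The forecaster judged S9-C4 the weaker and longer of the two breaking bonds, so S9-C4 should lead. C2-O8 should lag, since its cleavage was expected to release carbon dioxide in the end and lock in the nitrile. It guessed a length for each of the two at the transition state. The forecaster concluded that both bonds would be partly broken there, and that the transition state would be central.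

Energies are given in free energy (low modes after Grimme, 1 M) at B3LYP-D3(BJ)/def2-TZVP//B3LYP-D3(BJ)/def2-SVP in the gas phase, unless something else is named, and a barrier is counted from the minimum at the reactant end of the path. The calculation locates a saddle point with a single imaginary frequency of 424i cm-1, and the path runs in one stage. The climb to it comes to a 30.3 kcal/mol barrier in free energy (low modes after Grimme, 1 M) above the minimum at the reactant end of the path at B3LYP-D3(BJ)/def2-TZVP//B3LYP-D3(BJ)/def2-SVP in the gas phase. The blind forecast of 33.0 kcal/mol for the barrier in free energy (low modes after Grimme, 1 M) above the minimum at the reactant end of the path at B3LYP-D3(BJ)/def2-TZVP//B3LYP-D3(BJ)/def2-SVP in the gas phase was 2.7 kcal/mol too high. The balance of the whole step is a reaction energy of 2.6 kcal/mol in free energy (low modes after Grimme, 1 M) between the minima at the two ends of the path at B3LYP-D3(BJ)/def2-TZVP//B3LYP-D3(BJ)/def2-SVP in the gas phase.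

The geometry comes next, with the ring bond between C2 and O8. The optimised structures have a C2-O8 distance of 1.37 Å at the reactant end of the path and a C2-O8 distance of 2.04 Å at the transition state. The forecast of 1.92 Å for C2-O8 was 0.12 Å too short, which counts as a hit. The bond from sulfur to the carbonyl carbon appears with an S9-C4 distance of 1.79 Å at the reactant end of the path and an S9-C4 distance of 2.20 Å at the transition state. The forecast of 2.40 Å for S9-C4 was 0.20 Å too long.

How far has the bonding changed at the saddle point? Bond orders are Wiberg bond orders in the IAO basis and charges are IAO charges, at B3LYP-D3(BJ)/def2-SVP. The bond order of C2-O8 at the transition state, 0.27, is smaller than that of S9-C4, 0.52. Two of the ring bonds that remain have a bond order of 2.19 for C2-N6 at the transition state and a bond order of 1.54 for C4-O8.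

The atoms of the carbon dioxide unit and the sulfur carry charges worth setting side by side. The carbonyl carbon appears as C4 with a charge of 0.37 e at the reactant end of the path and C4 with a charge of 0.52 e at the transition state. The ring oxygen appears as O8 with a charge of -0.30 e at the reactant end of the path and O8 with a charge of -0.43 e at the transition state. The sulfur appears as S9 with a charge of 0.35 e at the reactant end of the path and S9 with a charge of 0.11 e at the transition state.

The motion across the saddle point involves both breaking bonds: C2-O8 makes up 59% of the stretching of the two breaking bonds in the imaginary mode, and S9-C4 makes up 41% of the stretching of the two breaking bonds in the imaginary mode.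

The last question is the position of the saddle point on the path. C2-O8 has covered 74% of the way to its product bond order at the transition state, and S9-C4 has covered 50% of the way to its product bond order. The forecast that S9-C4 would lead does not hold: C2-O8 is further along. On average the two breaking bonds stand at 62% of their change in bond order. The blind forecast that the transition state would be central does not hold: the saddle point is late. For steps of this kind the more reliable ωB97M-V/def2-TZVP puts the barrier about 8 kcal/mol higher than B3LYP-D3(BJ)/def2-TZVP does. On the same geometries ωB97M-V/def2-TZVP puts this step's reaction energy about 11 kcal/mol higher than B3LYP-D3(BJ)/def2-TZVP does, which would make it about +14 kcal/mol in free energy.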